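`CC(C)O[C:4]([CH2:1][CH2:2][CH:9]=[CH2:7])=[CH2:5]`

Which groups sit at the reacting atoms of `C=CCCC(=C)OC(C)C`? This reactant is an open chain of six carbons with a double bond at each end. C4 carries an isopropoxy group through its oxygen, and it carries the methylene end C5 by a double bond. Beside C4 stands the methylene C1, joined to a second methylene, C2. C2 is bonded to C9, a carbon with one hydrogen, and C9 holds the methylene end C7 by a double bond.

What is the step as drawn? It is `CC(C)O[C:4]([CH2:1][CH2:2][CH:9]=[CH2:7])=[CH2:5]>>CC(C)O[C:4](=[CH2:1])[CH2:5][CH2:7][CH:9]=[CH2:2]`.

As drawn, from left to right, this step is a Cope rearrangement.

The molecules on the two sides of this step are the same, though atoms have changed places: the step is degenerate.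

Which bonds change, and between which atoms? C2-C1 breaks and C7-C5 forms. C7-C9 drops to a single bond, and C4-C5 drops to a single bond. C9-C2 rises to a double bond, and C1-C4 rises to a double bond.

What is new in the product? C4 now bears C1 as its methylene end, C9 now bears C2 as its methylene end, and C5 and C7 are the two linked methylene carbons of the chain.

The two barriers told here count from the reactant at its lowest located minimum; in this class one molecule passes through the saddle point; all at B3LYP-D3(BJ)/def2-SVP in the gas phase, the geometries and harmonic frequencies too.

No vibration is ever at rest; what all of them keep at absolute zero is the zero-point energy, and its change enters the barrier.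

This step's barrier is 35.5 kcal/mol in electronic energy and 34.4 kcal/mol with zero-point energy: a correction of -1.1 kcal/mol.

506 steps of the class are counted: their median correction is -1.1 kcal/mol, and four of five run from -1.5 kcal/mol to -0.5 kcal/mol; this step's correction lies inside that range.

A margin of 0.6 kcal/mol around the electronic barrier less 1.1 kcal/mol took in at least four in five of these steps: keep it for a further step.

On this step the rule predicts 34.4 kcal/mol, the calculation finds 34.4 kcal/mol, 0.0 kcal/mol away, inside the margin.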